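Let us put on the board what the forecaster could see, and what it could not. It saw the drawn reaction `C[NH:9][C:2](=[O:4])[C@H:7](N)[CH:6]=O>>N[CH:7]=[C:2]=[O:4].C[NH:9][CH:6]=O`, the list of bonds that change, and what was asked. It saw no number of the calculation.

From the drawing alone we read the following. In `C[NH:9][C:2](=[O:4])[C@H:7](N)[CH:6]=O` the atom C7 carries an amino group, the formyl carbon C6 and the amide carbon C2, and C2 is bonded to N9, which carries a methyl group. N9-C6 forms. C7-C6 breaks. N9-C2 breaks. The formyl group ends up on nitrogen in `C[NH:9][CH:6]=O`, and C7, C2 and O4 remain as `N[CH:7]=[C:2]=[O:4]`. The four atoms N9, C2, C7 and C6 make up the ring of the transition state.

Now the forecast. The forecaster reasoned that a four-membered cyclic array of this kind should carry a high barrier. It thought that the amino group on C7 would push electron density toward C7 and C2, and that this should trim the barrier somewhat. The forecaster argued that the cumulated product would be high in energy, so it expected the transition state to sit late. On that reasoning it expected the new bond from N9 to C6 to be already fairly short there, and it expected the old bond from N9 to C2 to be well stretched. For both lengths the forecaster reasoned from ordinary carbon-nitrogen distances in an amide and in a single bond.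

We turn to the calculation, geometry to begin with. The saddle point it gives has lengths of 1.68 Å for N9-C6 and 2.13 Å for C7-C6 and 1.54 Å for N9-C2 at the transition state. For reference we note N9-C2 at 1.36 Å at the reactant end of the path and C7-C6 at 1.53 Å, and the new bond ends as N9-C6 at 1.36 Å at the product end of the path. The calculation also gives a single imaginary frequency of 377i cm-1, and the path has a single stage.

How far along are the bonds at that point? A word on definitions: the charges are IAO charges and the bond orders are of Wiberg's kind, in the IAO basis, at B3LYP-D3(BJ)/def2-SVP. By the calculation, N9-C6 has made 51% of its change in bond order at the transition state, C7-C6 has made 59% of its change in bond order, and N9-C2 has made 37% of its change in bond order. As a summary figure, on average the three forming and breaking bonds stand at 49% of their change in bond order.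

Now we need the height, and with it a convention: energies are given in electronic energy at M06-2X/def2-TZVP//B3LYP-D3(BJ)/def2-SVP in the gas phase, unless something else is named, and a barrier is counted from the minimum at the reactant end of the path. The calculation gives a barrier of 52.5 kcal/mol in electronic energy above the minimum at the reactant end of the path at M06-2X/def2-TZVP//B3LYP-D3(BJ)/def2-SVP in the gas phase. For the whole step it gives a reaction energy of 23.1 kcal/mol in electronic energy between the minima at the two ends of the path at M06-2X/def2-TZVP//B3LYP-D3(BJ)/def2-SVP in the gas phase.

That leaves us going through the guesses one at a time. On the height: the blind forecast of 48.0 kcal/mol for the barrier in electronic energy above the minimum at the reactant end of the path at M06-2X/def2-TZVP//B3LYP-D3(BJ)/def2-SVP in the gas phase came out 4.5 kcal/mol too low. On the forming bond: the blind forecast of 1.75 Å for N9-C6 at the transition state came out 0.07 Å too long, which counts as a hit. On the amide bond: the forecast of 1.95 Å for N9-C2 came out 0.41 Å too long. On the place of the saddle point along the path: the blind forecast that the transition state would be late does not hold: this is a central transition state.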